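How far, and which way, is the barrier of this step corrected, `N/[C:7](O)=[CH:6]/[CH:1]=O>>N[CH:7](O)[CH:6]=[C:1]=O`, and what margin do I keep on a further step of its kind?

Start with the bonds to be made and broken: C7-H1 forms and C1-H1 breaks. The steps classed with this one are steps that start from one molecule, taken from a public data set and computed anew; they share one pattern of bonds with it: a carbon-hydrogen bond forms, a carbon-hydrogen bond breaks, a carbon-carbon single bond becomes a double bond and a carbon-carbon double bond becomes a single bond. In the steps of one class the same bonds change and the same ones share an atom; the members have at most 8 non-hydrogen atoms.

Look at the reactant as drawn. It is an open chain of three carbons, C7, C6 and C1. C7 carries an amino group and a hydroxyl group and is joined by a double bond to C6, which carries one hydrogen. C1 is an aldehyde carbon: it bears a doubly bonded oxygen and H1, and a single bond joins it to C6. The drawing places the amino group and C1 on opposite sides of the C7-C6 double bond, with the hydroxyl group on the same side as C1. The carbon that takes H1 is C7, at the opposite end of the chain from C1, with C6 between them. At the saddle point the reacting atoms C1, C6, C7 and H1 form a ring of four atoms. C1-C6 rises to a double bond and C7-C6 drops to a single bond. The product is a ketene: C1 now bears only C6 and its oxygen, and C7 is a saturated carbon with four single bonds, to the amino nitrogen, the hydroxyl oxygen, the former H1 and C6.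

The two barriers are taken from the minimum at the reactant end of the path; one level serves throughout, B3LYP-D3(BJ)/def2-SVP in the gas phase, for geometries and harmonic frequencies too; in this class one molecule passes through the saddle point. The zero-point energy is the vibrational energy left at absolute zero; the saddle point's share less the starting point's is added to the electronic barrier. The electronic barrier of this step, 56.0 kcal/mol, becomes 53.1 kcal/mol with zero-point energy: the correction amounts to -2.9 kcal/mol. 194 steps of the class are counted: their median correction is -4.1 kcal/mol, and four of five run from -4.6 kcal/mol to -3.4 kcal/mol; this step's correction lies over that range. With only the electronic barrier of a further step in hand: take off 4.1 kcal/mol, keep 0.7 kcal/mol as margin; at least four of five counted steps lay inside. On this step the rule predicts 51.9 kcal/mol, the calculation finds 53.1 kcal/mol, 1.2 kcal/mol away, outside the margin.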